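`O=C1CC[N+:6](=[CH2:9])[N-:2]1.C[C:8](CO)=[CH2:5]`

One group differs between the two reactions, and it sits on C8 of the alkene. The hydroxymethyl member uses `C[C:8](CO)=[CH2:5]`, the methoxy member `CO[C:8](C)=[CH2:5]`, and C8 also carries a methyl group in both alkenes. In the methoxy group an oxygen is bonded directly to C8; in the hydroxymethyl group a carbon stands between C8 and the oxygen. The partner in each case is `O=C1CC[N+:6](=[CH2:9])[N-:2]1`, and the hydroxymethyl reaction as drawn runs `O=C1CC[N+:6](=[CH2:9])[N-:2]1.C[C:8](CO)=[CH2:5]>>C[C@@:8]1(CO)[N:2]2C(=O)CC[N:6]2[CH2:9][CH2:5]1`. C5 is the methylene end of the alkene, and C9 is the methylene carbon of the partner, bonded to N6. C9-C5 forms, and N2-C8 forms. The varied group sits on an atom that gains a bond. What does this change do to the barrier, what happens at each of the new bonds, and what charges sit on the reacting atoms?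

Take the barrier. Unless something else is named, an energy here is an electronic energy at ωB97M-V/def2-TZVP on geometries from B3LYP-D3(BJ)/def2-SVP in the gas phase and a barrier is counted from the separated molecules. In the calculation, going from the methoxy member to the hydroxymethyl member lowers the barrier in electronic energy above the separated molecules at ωB97M-V/def2-TZVP//B3LYP-D3(BJ)/def2-SVP in the gas phase by 3.6 kcal/mol, from 7.3 kcal/mol to 3.7 kcal/mol.

What do the two transition states look like? By bond order is meant the Wiberg bond order in the IAO basis, by charge the IAO charge, at B3LYP-D3(BJ)/def2-SVP. The transition state is early in both members. N2-C8 ends on the atom bearing the varied group. How long is it at each saddle point? The optimised structures say that N2-C8 at the transition state of the methoxy member, 2.57 Å, is longer than that bond at the transition state of the hydroxymethyl member, 2.43 Å.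

And the bond at the other end of the alkene, C9-C5? Here the finding is that the two members are about the same in the C9-C5 distance and the charge on C9, all at the transition state. Which of the two forming bonds has come further within each member? C9-C5 is further along than N2-C8 at the transition state of the methoxy member, and at the transition state of the hydroxymethyl member, N2-C8 is less advanced than C9-C5.

What charge sits on the reacting atoms? Begin at the atom bearing the varied group: the charge on C8 at the transition state of the methoxy member, 0.27 e, is more positive than that at the transition state of the hydroxymethyl member, 0.07 e. The methylene end of the alkene comes next: the charge on C5 at the transition state of the hydroxymethyl member, -0.33 e, is more positive than that at the transition state of the methoxy member, -0.37 e. On the nitrogen of the forming bond, the charge on N2 at the transition state of the hydroxymethyl member, -0.33 e, is more positive than that at the transition state of the methoxy member, -0.36 e.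

How do the barriers read with the method used for the geometries? In the calculation, the barrier in electronic energy above the separated molecules at B3LYP-D3(BJ)/def2-SVP in the gas phase for the hydroxymethyl member, -3.4 kcal/mol, is lower than that for the methoxy member, 1.0 kcal/mol.

Where does each step end? The products are `C[C@]1(CO)CCN2CCC(=O)N21` and `CO[C@]1(C)CCN2CCC(=O)N21`, and the reaction energy in electronic energy between the separate, relaxed molecules of the two sides at ωB97M-V/def2-TZVP//B3LYP-D3(BJ)/def2-SVP in the gas phase for the hydroxymethyl member, -51.7 kcal/mol, is lower than that for the methoxy member, -43.3 kcal/mol.

Does the N2-C8 distance at the transition state go along with the barrier in this pair?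

In this pair the lower barrier in electronic energy above the separated molecules at ωB97M-V/def2-TZVP//B3LYP-D3(BJ)/def2-SVP in the gas phase goes with the shorter N2-C8 distance at the transition state.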